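Bonds to make and break, straight from `[CH:9]#[N+:8][NH-:2].CC(=O)[C:7]1=[CH:3]C(=O)C=CC1=O>>CC(=O)[C@@:7]12C(=O)C=CC(=O)[C@@H:3]1[NH:2][N:8]=[CH:9]2`: C9-C7 and N2-C3 are the new bonds, C9-N8 drops to a double bond, and C7-C3 drops to a single bond. The step drawn here, read from left to right, is a 1,3-dipolar cycloaddition of a nitrile imine to an alkene.

Start with the nitrile imine, `[CH:9]#[N+:8][NH-:2]`. It is a chain of three atoms. C9 carries one hydrogen and a triple bond to N8, N8 carries the formal plus charge, and N2 at the other end carries one hydrogen and the formal minus charge. Those two hydrogens are the only substituents on the chain.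

The alkene is `CC(=O)[C:7]1=[CH:3]C(=O)C=CC1=O`, a six-membered ring with two ring carbonyl groups and a second carbon-carbon double bond that is drawn unchanged in the product. The double bond that reacts joins C7 and C3. C7 bears the acetyl group and is bonded to one ring carbonyl carbon. C3 bears one hydrogen and is bonded to the other ring carbonyl carbon. So the two alkene carbons are drawn differently: C7 has no hydrogen and carries the extra acyl substituent, while C3 keeps a hydrogen.

What is new in `CC(=O)[C@:7]12[CH:9]=[N:8][NH:2][C@H:3]1C(=O)C=CC2=O` is a ring closed through C7, C3, N2, N8 and C9, which shares the C7-C3 bond with the old six-membered ring. C7 now bears C9 beside its acetyl group, and C3 bears N2 beside its hydrogen. N2 keeps its hydrogen, and C9 keeps its hydrogen and is double-bonded to N8. C7 and C3 are both drawn as stereocentres.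

Electronic energies in the gas phase, barriers from the complex of the two partners; both levels on geometries from B3LYP-D3(BJ)/def2-SVP. A complex of the two molecules lies 8.2 kcal/mol below them at M06-2X/def2-TZVP, and the saddle point 1.8 kcal/mol below them: counted from the separated molecules the barrier would be negative, so the barriers here count from the complex. 6.4 kcal/mol at M06-2X/def2-TZVP, 5.1 kcal/mol at ωB97M-V/def2-TZVP: this step's barrier moves by -1.3 kcal/mol between the two. In its class, 285 steps computed alike, the same change comes to -1.0 kcal/mol in the median and to between -1.4 kcal/mol and -0.5 kcal/mol in eight of ten: this step lies inside that span. For a next step of this class computed alike: add the class's median to the barrier at M06-2X/def2-TZVP and allow for 0.5 kcal/mol: in eight of ten or more of these steps the sum lay that near the barrier at ωB97M-V/def2-TZVP. On this step itself 6.4 kcal/mol with the median added gives 5.4 kcal/mol, 0.3 kcal/mol from the 5.1 kcal/mol at ωB97M-V/def2-TZVP: within that allowance; with nothing added the two barriers lie 1.3 kcal/mol apart; this step is itself among the 285 steps counted.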